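In `CC[B:7](CC)[C@H:4]1[CH:6]=[CH:3][CH:1]=[C:9]1OC` a diethylboryl group sits on C4 of a five-membered carbon ring, and the neighbouring ring carbon C9 bears a methoxy group. The partner `CC[B:7](CC)[C@@H:4]1[CH:6]=[CH:3][CH:1]=[C:9]1C(F)F` has the same diethylboryl group on C4 and bears a difluoromethyl group on C9. The reaction of the first is drawn as `CC[B:7](CC)[C@H:4]1[CH:6]=[CH:3][CH:1]=[C:9]1OC>>CC[B:7](CC)[C:9]1(OC)[CH:4]=[CH:6][CH:3]=[CH:1]1`, and that of the second is drawn the same way. B7-C4 breaks and B7-C9 forms, and the boron ends up on the neighbouring ring carbon. C4-C6 and C1-C3 rise to double bonds, while C9-C1 and C3-C6 drop to single bonds. The one change in structure stands on C9, an atom that gains a bond.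

The forecaster pictured the boron bridging C4 and C9 with its empty p orbital. It reasoned that the barrier should depend on how well the ring, and C9 above all, can donate electron density to that boron. The forecaster mistakenly expected the methoxy group to raise the density at C9 through its lone pairs, which in this diene raise it at C1 and C6 instead. The forecaster expected the difluoromethyl group to drain density from C9 and weaken the bridging interaction. The forecaster concluded that the methoxy member would have the lower barrier, and it guessed a figure for the gap.

Here the level is ωB97M-V/def2-TZVP//B3LYP-D3(BJ)/def2-SVP in the gas phase, energies are told in electronic energy and a barrier is measured from the reactant at its lowest located minimum, save where something else is named. The blind forecast that the methoxy member would have the lower barrier does not hold: the barrier in electronic energy above the reactant at its lowest located minimum at ωB97M-V/def2-TZVP//B3LYP-D3(BJ)/def2-SVP in the gas phase for the methoxy member, 14.7 kcal/mol, is higher than that for the difluoromethyl member, 6.9 kcal/mol. As for the size of the separation, the blind forecast of 4.0 kcal/mol for the gap by which the methoxy member would lie below the other, both barriers taken in electronic energy above the reactant at its lowest located minimum at ωB97M-V/def2-TZVP//B3LYP-D3(BJ)/def2-SVP in the gas phase, came out 11.8 kcal/mol too large. In the calculation, the barrier in electronic energy above the reactant at its lowest located minimum at ωB97M-V/def2-TZVP//B3LYP-D3(BJ)/def2-SVP in the gas phase of the methoxy member lies 7.8 kcal/mol above that of the difluoromethyl member. Beside these stands a further comparison, in which the barrier in electronic energy above the reactant at its lowest located minimum at B3LYP-D3(BJ)/def2-SVP in the gas phase for the difluoromethyl member, 9.0 kcal/mol, is lower than that for the methoxy member, 15.6 kcal/mol.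

Bond orders are Wiberg bond orders in the IAO basis, at B3LYP-D3(BJ)/def2-SVP. At the transition state, the inquiry starts at C9, the carbon with the varied group, and its new bond to boron. Computed, B7-C9 at the transition state of the methoxy member, 1.75 Å, is shorter than that bond at the transition state of the difluoromethyl member, 1.81 Å. In terms of bond order, the share of its change in bond order that B7-C9 has made at the transition state of the difluoromethyl member, 56%, is smaller than that at the transition state of the methoxy member, 73%. The bond that breaks at C4 is the next to ask about. For this bond, B7-C4 at the transition state of the methoxy member, 1.94 Å, is longer than that bond at the transition state of the difluoromethyl member, 1.78 Å, and the share of its change in bond order that B7-C4 has made at the transition state of the methoxy member, 69%, is larger than that at the transition state of the difluoromethyl member, 42%. Inside the methoxy member's saddle point, B7-C4 at the transition state of the methoxy member, 1.94 Å, is longer than B7-C9, 1.75 Å. Placed along the path, the transition state of the methoxy member is late, and the transition state of the difluoromethyl member is central. At the end of the step, the reaction energy in electronic energy between the reactant and the product, each at its lowest located minimum at ωB97M-V/def2-TZVP//B3LYP-D3(BJ)/def2-SVP in the gas phase for the methoxy member, 10.6 kcal/mol, is higher than that for the difluoromethyl member, 2.8 kcal/mol.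

Does the progress of B7-C9 at the transition state go along with the barrier here?

In this pair the lower barrier in electronic energy above the reactant at its lowest located minimum at ωB97M-V/def2-TZVP//B3LYP-D3(BJ)/def2-SVP in the gas phase goes with the smaller share of its change in bond order that B7-C9 has made at the transition state.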